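Here are two partners and one saddle point: how far is the barrier of this step corrected, and what margin do I keep on a further step?

Start with the groups on the reacting atoms, as drawn: `C1CC1[N+:8](=[CH2:3])[O-:6].C[C:7](C)=[N:5]CC#N>>C[C:7]1(C)[CH2:3][N:8](C2CC2)[O:6][N:5]1CC#N`. In the nitrone `[CH2:3]=[N+:8]([O-:6])C1CC1`, the methylene carbon C3 is double-bonded to N8, and N8 carries the formal positive charge, the cyclopropyl group and O6, which carries the formal negative charge. In the imine `C[C:7](C)=[N:5]CC#N`, C7 bears two methyl groups and is double-bonded to N5, and N5 bears the cyanomethyl group.

The step drawn here, read from left to right, is a 1,3-dipolar cycloaddition of a nitrone to an imine. This way round is one of two ways in which these two partners could add; calculation alone does not settle which way such partners take in an experiment.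

Two bonds form, C3-C7 and O6-N5. C3-C7 joins the methylene end of the nitrone to the imine carbon that holds the two methyl groups, and O6-N5 joins the oxygen of the nitrone to the imine nitrogen. C3-N8 drops to a single bond, and C7-N5 drops to a single bond. The transition state has the exo shape. New in the product `C[C:7]1(C)[CH2:3][N:8](C2CC2)[O:6][N:5]1CC#N` is a five-membered ring with a neutral N8 and O6 in it, where C7 is a ring carbon bearing both methyl groups and N5 bears the cyanomethyl group.

One level throughout, B3LYP-D3(BJ)/def2-SVP, geometries and harmonic frequencies included; 298.15 K, ideal gases at 1 atm each; in this class two molecules meet at the saddle point; each barrier is taken from the separated molecules. From electronic to Gibbs free energy a barrier adds three changes: zero-point energy, thermal enthalpy, and entropy times minus the temperature. In free energy the barrier of this step reads 31.7 kcal/mol, in electronic energy 15.3 kcal/mol: they differ by the correction, +16.4 kcal/mol. Taken alone the entropy term amounts to +15.3 kcal/mol; joining two freely moving molecules into one unit at the saddle point trades translation and rotation for vibration. 65 steps of the class are counted: their median correction is +15.0 kcal/mol, and four of five run from +14.4 kcal/mol to +15.8 kcal/mol; this step's correction lies over that range. The class's lesson for a further step: electronic barrier plus 15.0 kcal/mol for the barrier in free energy; a margin of 0.8 kcal/mol covered at least four in five counted steps. For this step the sum is 30.3 kcal/mol, the computed barrier 31.7 kcal/mol: a gap of 1.4 kcal/mol, outside the margin.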